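Student: What happens, bond by bond, as this open chain closes to a ring, and where on the way is the top of the climb?

Tutor: One bond has to be made in `CO[C:3](=[O:7])[N-:5][N+:9]#[C:1]c1ccccc1>>CO[c:3]1[o:7][c:1](-c2ccccc2)[n:9][n:5]1`, and that is C1-O7. The drawing has no bond that has to break outright. Let us read the left side atom by atom. C1 carries the phenyl ring and is joined by a triple bond to N9, which bears the formal positive charge. N9 is bonded to N5, which bears the formal negative charge. N5 is bonded to C3, and C3 holds O7 as its carbonyl oxygen and also a methoxy group. The drawn product has a five-membered ring that holds two nitrogens, two carbons and one oxygen, with the phenyl ring and the methoxy group as its two substituents. Written with localised double bonds, the ring shows further changes: C3-O7 drops to a single bond, N5-C3 rises to a double bond, and C1-N9 goes from triple to double.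

The step drawn here, read from left to right, is a ring closure of an N-acyl nitrile imine to a 1,3,4-oxadiazole. The ring closes through the carbonyl oxygen of the alkoxycarbonyl group on nitrogen, not through that group's alkoxy oxygen.

The chain of atoms C1, N9, N5, C3 and O7 has C1 and O7 at its two ends, and C1-O7 forms between them. Two conventions hold from here on. Unless the sentence names something else, read every energy as electronic energy at B3LYP-D3(BJ)/def2-SVP in the gas phase and every barrier as measured from the minimum at the reactant end of the path. Charges are IAO charges and bond orders are Wiberg bond orders in the IAO basis. The path has a single stage. What stays open is where the top of the path lies, how high it stands, how far the bond change has come there, and how C1-O7 fares along the way.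

Start with the place of the top. Where does the transition state lie? The transition state is reached at 32% of the stretch of the path in which the bonds change. How high does it stand? The calculation gives a barrier that comes to 9.1 kcal/mol in electronic energy above the minimum at the reactant end of the path at B3LYP-D3(BJ)/def2-SVP in the gas phase. Right beside it stands a barrier that comes to 7.2 kcal/mol in electronic energy above the minimum at the reactant end of the path at ωB97M-V/def2-TZVP//B3LYP-D3(BJ)/def2-SVP in the gas phase. How far has the bond change come at that point? Judged by how far the bond change has come at the transition state, 19% (under 40% early, over 60% late), the transition state is early; the per cent of the stretch says where it lies on the way, which is another measure.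

Now walk on along the path and keep your eye on C1-O7, the carbon-oxygen link that closes the ring. What do the energy and C1-O7 look like at the middle of the stretch? 50% into the stretch of the path in which the bonds change, the electronic energy at B3LYP-D3(BJ)/def2-SVP in the gas phase stands at 7.6 kcal/mol above the minimum at the reactant end of the path; C1-O7 is 2.03 Å long (bond order 0.40). At what point of the stretch has C1-O7 reached the middle of its change? C1-O7 has made half of its change by 61% of the stretch of the path in which the bonds change. What does C1-O7 look like toward the close of the stretch? 98% into the stretch of the path in which the bonds change, the electronic energy at B3LYP-D3(BJ)/def2-SVP in the gas phase stands at 16.6 kcal/mol below the minimum at the reactant end of the path; C1-O7 is 1.46 Å long (bond order 0.97). Note that at 98% of that stretch the path is not yet at its end: the energy there lies 7.6 kcal/mol above the minimum at the product end of the path. The whole step comes with a reaction energy that comes to -24.2 kcal/mol in electronic energy between the minima at the two ends of the path at B3LYP-D3(BJ)/def2-SVP in the gas phase. This step's reaction energy is better taken from ωB97M-V/def2-TZVP, which on the same geometries gives -33.1 kcal/mol.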